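`Br[C:3]([CH:4]=[CH2:2])=[CH2:7].O=C/[CH:1]=[CH:6]/C(F)(F)F`

Two carbon-carbon bonds have to be made and none has to be broken: C2-C6 forms, C7-C1 forms, C4-C3 rises to a double bond, and C2-C4, C3-C7 and C6-C1 each drop to a single bond. The whole change, with labels on the reacting atoms, is `Br[C:3]([CH:4]=[CH2:2])=[CH2:7].O=C/[CH:1]=[CH:6]/C(F)(F)F>>O=C[C@H:1]1[CH2:7][C:3](Br)=[CH:4][CH2:2][C@@H:6]1C(F)(F)F`. The diene is `Br[C:3]([CH:4]=[CH2:2])=[CH2:7]`, a chain of four carbons, C7, C3, C4 and C2, with a double bond at each end and a single bond in the middle. Its two termini are the methylene carbons C7 and C2, each carrying two hydrogens. Bromine stands on C3, the inner carbon next to C7, and C4 carries one hydrogen. The second molecule is `O=C/[CH:1]=[CH:6]/C(F)(F)F`, an alkene whose carbons C1 and C6 each carry one hydrogen, with the two substituents drawn trans across the double bond. C1 bears an aldehyde group and C6 bears a trifluoromethyl group. At the transition state the reacting atoms C1, C7, C3, C4, C2 and C6 form a ring of six atoms; the path is exo, and the diene is s-cis. The product is `O=C[C@H:1]1[CH2:7][C:3](Br)=[CH:4][CH2:2][C@@H:6]1C(F)(F)F`, a cyclohexene. Read round the ring, the atoms run C1, C7, C3, C4, C2, C6. The bromine remains on C3, now an alkene carbon of the ring with C4 as its partner. C7 and C2 are now ring methylene carbons. The aldehyde group remains on C1 and the trifluoromethyl group on C6, two neighbouring ring carbons, each saturated, each carrying one hydrogen and each a stereocentre. C7 alone separates C1 from C3, and C6 lies opposite C3 across the ring.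

A card of this reaction's class is counted over 50 reactions that we have computed ourselves, each with a path that joins its two ends; each is, as drawn, a Diels-Alder reaction; all of them are computed here along the path that puts the dienophile's carbonyl, cyano or nitro group exo (away from the diene's inner carbons) and places the carbon that bears it 1,3 to the diene's substituted carbon on the new ring, and pair a 2-substituted open-chain diene with an (E)-1,2-disubstituted alkene. At ωB97M-V/def2-TZVP//B3LYP-D3(BJ)/def2-SVP in the gas phase, all energies are electronic; a barrier counts from the separated molecules. From 16.4 kcal/mol to 24.2 kcal/mol run the middle eight tenths of the card's barriers; the median of all is 19.4 kcal/mol. How far such an estimate carries, the members show: left out in turn and given the median of the others, they are missed by 2.6 kcal/mol on the mean; for 54% of them the estimate lies within two kcal/mol. Left out in its turn, this reaction is given 19.4 kcal/mol. The barrier from the calculation itself is 14.5 kcal/mol. Among the card's barriers this one lies under the lower end of the span that holds eight of ten. The estimate missed by 4.9 kcal/mol, too high; that is larger than the card's mean error of 2.6 kcal/mol. At the saddle point, for C2-C6 eight of ten of the card's reactions have 2.07 Å to 2.18 Å, the card estimates 2.13 Å, and the calculation gives 2.13 Å; for C7-C1 eight of ten of the card's reactions have 2.26 Å to 2.47 Å, the card estimates 2.38 Å, and the calculation gives 2.47 Å. Judged by how far the bond changes have come, the transition state is early.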